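What has to be known at the start is where the frontier orbitals of the two molecules lie, and that needs the structures in front of us: `C[N:8]=[C:1]=Nc1cccc(Cl)c1.[O:6]=[CH:3][OH:4]>>C[NH:8]/[C:1](=N/c1cccc(Cl)c1)[O:6][CH:3]=[O:4]`. Partner A is `C[N:8]=[C:1]=Nc1cccc(Cl)c1`, which bears C1 and N8, and partner B is `[O:6]=[CH:3][OH:4]`, which bears H4, C3, O4 and O6. What follows is electronic energy at ωB97M-V/def2-TZVP on geometries from B3LYP-D3(BJ)/def2-SVP in the gas phase, with each barrier counted from the complex of the two partners, wherever nothing else is named. The calculation places the HOMO of partner A at -6.3 eV at B3LYP-D3(BJ)/def2-SVP and the LUMO of partner A at -1.0 eV at B3LYP-D3(BJ)/def2-SVP. Partner B has the HOMO of partner B at -8.0 eV at B3LYP-D3(BJ)/def2-SVP and the LUMO of partner B at -0.1 eV at B3LYP-D3(BJ)/def2-SVP. Which pairing of a filled with an empty orbital lies closer? The gap from the HOMO of partner B to the LUMO of partner A at B3LYP-D3(BJ)/def2-SVP, 7.0 eV, is larger than the gap from the HOMO of partner A to the LUMO of partner B at B3LYP-D3(BJ)/def2-SVP, 6.2 eV.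

The step drawn here, read from left to right, is an addition of a carboxylic acid to a carbodiimide over a ring of six, giving the O-acylisourea.

What must change? In the drawing, N8-H4 and C1-O6 form and O4-H4 breaks. C1 stands between N8, which carries a methyl group, and a second nitrogen, which carries the chlorinated phenyl ring. N8-C1 drops to a single bond. On the acid, C3-O4 rises to a double bond and O6-C3 drops to a single bond. Do the three drawn bonds move at one pace, or does one of them trail?

The lengths come from the saddle point itself, which shows 1.18 Å for N8-H4 and 2.13 Å for C1-O6 and 1.33 Å for O4-H4 at the transition state. Lengths alone leave the progress of each bond open. The bond orders are of Wiberg's kind, in the IAO basis and the charges are IAO charges, at B3LYP-D3(BJ)/def2-SVP. N8-H4 has made 58% of its change in bond order at the transition state, and O4-H4 has made 59% of its change in bond order. Next, C1-O6 has made 23% of its change in bond order. As for the sequence, along the path C1-O6 lags behind O4-H4.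

Where between the two ends does this structure stand? On average the three forming and breaking bonds stand at 47% of their change in bond order at the transition state, and this is a central transition state. Is there a pause anywhere on the way? The path has a single stage.

What does it cost to bend each molecule into this shape? The electronic distortion energy of partner A at B3LYP-D3(BJ)/def2-SVP in the gas phase, 16.3 kcal/mol, is smaller than that of partner B, 37.5 kcal/mol. What do the two bent molecules receive from each other in return? The calculation gives an electronic interaction energy of -52.0 kcal/mol between the two distorted partners at the transition state at B3LYP-D3(BJ)/def2-SVP in the gas phase.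

How high is the climb from the complex? The computed answer is a barrier of 17.6 kcal/mol in electronic energy above the complex of the two partners at ωB97M-V/def2-TZVP//B3LYP-D3(BJ)/def2-SVP in the gas phase.

And where does the step end? Beyond the saddle point comes a reaction energy that comes to -9.3 kcal/mol in electronic energy between the minima at the two ends of the path at ωB97M-V/def2-TZVP//B3LYP-D3(BJ)/def2-SVP in the gas phase.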